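Reading the drawing, for later me: in `COC(=O)[C@H:5]1[CH2:9][C:3](=O)[O:7]1>>COC(=O)[CH:5]=[CH2:9].O=[C:3]=[O:7]`, a methyl ester group sits on C5, the ring carbon bonded to O7, and the methylene carbon C9 stands next to C5. As drawn, from left to right, this step is a loss of carbon dioxide from a beta-lactone ([2+2] cycloreversion to an alkene). The left side is one molecule, with a four-membered ring. Its ring atoms run C5, C9, C3, O7. C3 is the ring's carbonyl carbon, bonded to C9 and O7 and carrying its own exocyclic oxygen. C5 carries one hydrogen and is a stereocentre, drawn with a defined configuration. The right side has two molecules. One is methyl acrylate, `[CH2:9]=[CH:5]C(=O)OC`, with the ester group on the alkene carbon C5 and with C9 as the methylene end. The other is carbon dioxide, `O=[C:3]=[O:7]`, built from C3, O7 and the exocyclic oxygen. Gone on the product side are C9-C3 and C5-O7. C9-C5 rises to a double bond, and O7-C3 rises to a double bond. All energies are electronic energies in the gas phase; a reaction energy is the difference between the separate, relaxed molecules of the two sides; the geometries come from B3LYP-D3(BJ)/def2-SVP and stay the same at both levels. At M06-2X/def2-TZVP this step's reaction energy is -14.2 kcal/mol; at ωB97M-V/def2-TZVP it is -13.0 kcal/mol: the reaction energy shifts by +1.2 kcal/mol. For this class (172 counted steps), the same change of level shifts the reaction energy by +1.9 kcal/mol in the median, by +1.2 kcal/mol to +2.3 kcal/mol in eight of ten; among those counted, this step lies at the lower end of that span. On a further step of the class, add 1.9 kcal/mol to the value at M06-2X/def2-TZVP, and the result estimates its reaction energy at ωB97M-V/def2-TZVP, with a margin of 0.7 kcal/mol (how far the span above reaches from its median); it is the shift's spread that the margin measures: how near either level comes to the true value is another matter. Applied to this step, the rule turns -14.2 kcal/mol into -12.3 kcal/mol (plus 1.9 kcal/mol), where ωB97M-V/def2-TZVP gives -13.0 kcal/mol; 0.7 kcal/mol apart, inside the margin.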